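`CC(C)O[C@@H:4]1[C:8](C)=[CH:1][S:7]1>>CC(C)O/[CH:4]=[C:8](\C)[CH:1]=[S:7]`

`C[C:8]1=[CH:1][S:7][C@H:4]1c1ccc([N+](=O)[O-])cc1>>C/[C:8]([CH:1]=[S:7])=[CH:4]\c1ccc([N+](=O)[O-])cc1`

As drawn, from left to right, either reaction is a four-electron ring opening of a 2H-thiete.

One group is all that separates the two structures: C4 carries an isopropoxy group in the isopropoxy member and a 4-nitrophenyl group in the 4-nitrophenyl member. The isopropoxy group is tied to C4 through its oxygen, the 4-nitrophenyl group through a carbon of its benzene ring, with the nitro group further off at the para position. Each reactant is a four-membered ring of one sulfur and three carbons. S7 is bonded to C1 and C4, and C1-C8 is the ring's double bond. C8 bears a methyl group, C1 a hydrogen, and C4 a hydrogen beside the changed group. In both members S7-C4 breaks, which opens the ring, and C4 is one end of that bond: the changed group stands directly on an atom that loses a bond. S7-C1 rises to a double bond, C8-C4 rises to a double bond, and C1-C8 drops to a single bond. Both products are open chains, with a carbon-sulfur double bond at one end and the changed group at the other, on the carbon of a carbon-carbon double bond.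

Both kinds of energy are computed on one set of geometries, optimised at B3LYP-D3(BJ)/def2-SVP, with the harmonic frequencies from there; both members' barriers are counted from the reactant at its lowest located minimum; at 1.0 kcal/mol or less a gap counts as too close to call; every barrier below is computed at B3LYP-D3(BJ)/def2-SVP in the gas phase; to get the zero-point-corrected energy, the harmonic vibrations' zero-point energy is added to the electronic energy.

In electronic energy the barrier is 8.8 kcal/mol for the isopropoxy member and 20.0 kcal/mol for the 4-nitrophenyl member, a gap of 11.2 kcal/mol with the isopropoxy member as the lower.

In the zero-point-corrected energy one finds a barrier of 8.2 kcal/mol for the isopropoxy member and of 18.9 kcal/mol for the 4-nitrophenyl member, a gap of 10.7 kcal/mol with the isopropoxy member as the lower.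

The change from electronic energy to the zero-point-corrected energy moves the isopropoxy member's barrier by -0.6 kcal/mol and the 4-nitrophenyl member's by -1.1 kcal/mol; with its sign, as the 4-nitrophenyl member's barrier less the isopropoxy member's, the gap reads +11.2 kcal/mol and then +10.7 kcal/mol: a move of 0.5 kcal/mol.

Taking the counted pairs of the class together, 120 pairs of 97 reactions, a gap moves by 0.1 kcal/mol in the median where a barrier moves by 1.1 kcal/mol (sizes alone), and by 0.3 kcal/mol or less in eight pairs of ten; 76 of the pairs have a gap that is called in electronic energy: in the zero-point-corrected energy the order is kept in 75 of these, turned round in none and too close to call in 1; the class's count takes in this pair too.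

For a further pair of this class, take the gap in electronic energy as the estimate of the gap in the zero-point-corrected energy, usually to within 0.3 kcal/mol; against a gap's 0.1 kcal/mol, a barrier's own median move is 1.1 kcal/mol: twice as much or more; these numbers are on the change of the kind of energy alone, not on how true the harmonic treatment is.

This pair's own move of the gap, 0.5 kcal/mol, lies beyond the 0.3 kcal/mol that covers eight cases of ten; the isopropoxy member has the lower barrier in electronic energy and in the zero-point-corrected energy alike: the order holds.

How often such an estimate holds was counted on some computed cases of the class; for further cases it may hold less often.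

Outside that comparison, on the same geometries, the more reliable ωB97M-V/def2-TZVP gives electronic barriers of 14.4 kcal/mol for the isopropoxy member and 28.0 kcal/mol for the 4-nitrophenyl member.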